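The step under discussion is drawn as `c1ccc([C:4]2=[CH:6]C[CH:2]=[CH:9]2)cc1.FC(F)[CH:7]=[O:8]>>FC(F)[C@@H:7]1[C@@H:2]2C[C@@H:6]([C:4](c3ccccc3)=[CH:9]2)[O:8]1`. The phenyl group sits on C4, next to the ring atom C6, and a methylene group links C6 to C2. On the other partner, C7 carries the difluoromethyl group and is double-bonded to O8. Two bonds form, C2-C7 and C6-O8. C7-O8, C4-C6 and C2-C9 each drop to a single bond, and C9-C4 rises to a double bond.

The step drawn here, read from left to right, is a hetero-Diels-Alder reaction of a diene with a heterodienophile.

The forecaster reasoned that the strong, polarized pi bond of a carbonyl would make it a sluggish partner. The forecaster thought that the difluoromethyl group would pull electron density from the carbonyl and make C7 quite electrophilic. It reasoned that the diene ends would be nucleophilic, with the phenyl group raising the donor orbital somewhat. It reasoned that a polarized transition state would keep the barrier in check. The forecaster reasoned that trading two pi bonds for two sigma bonds would run downhill. It expected less energy released than in an all-carbon cycloaddition.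

How high is the barrier in the calculation? The setting, unless another is named: electronic energy, ωB97M-V/def2-TZVP//B3LYP-D3(BJ)/def2-SVP, the gas phase, with a barrier measured from the separated molecules. This step's numbers are for its exo transition state, which lies above the endo one. The saddle point lies at a barrier of 14.3 kcal/mol above the separated molecules, in electronic energy at ωB97M-V/def2-TZVP//B3LYP-D3(BJ)/def2-SVP in the gas phase. The blind forecast of 22.0 kcal/mol for the barrier in electronic energy above the separated molecules at ωB97M-V/def2-TZVP//B3LYP-D3(BJ)/def2-SVP in the gas phase was 7.7 kcal/mol too high.

With zero-point energy the calculation arrives at a barrier of 16.3 kcal/mol above the separated molecules, in electronic energy with zero-point energy at ωB97M-V/def2-TZVP//B3LYP-D3(BJ)/def2-SVP in the gas phase. For enthalpy it has a barrier of 15.5 kcal/mol above the separated molecules, in enthalpy at ωB97M-V/def2-TZVP//B3LYP-D3(BJ)/def2-SVP in the gas phase. The free energy of activation is the difference in free energy between the saddle point and the separated molecules. On that scale the calculation places a barrier of 29.8 kcal/mol above the separated molecules, in free energy (harmonic, 1 atm) at ωB97M-V/def2-TZVP//B3LYP-D3(BJ)/def2-SVP in the gas phase. Treating the low modes after Grimme leads to a barrier of 30.5 kcal/mol above the separated molecules, in free energy (low modes after Grimme, 1 atm) at ωB97M-V/def2-TZVP//B3LYP-D3(BJ)/def2-SVP in the gas phase. A change of standard state brings a barrier of 27.9 kcal/mol above the separated molecules, in free energy (harmonic, 1 M) at ωB97M-V/def2-TZVP//B3LYP-D3(BJ)/def2-SVP in the gas phase. Both changes at once bring a barrier of 28.6 kcal/mol above the separated molecules, in free energy (low modes after Grimme, 1 M) at ωB97M-V/def2-TZVP//B3LYP-D3(BJ)/def2-SVP in the gas phase.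

Level after level on the same structures (the saddle point and the minima on both sides, from B3LYP-D3(BJ)/def2-SVP), the barrier in electronic energy above the separated molecules in the gas phase reads 10.2 kcal/mol at B3LYP-D3(BJ)/def2-SVP, 16.0 kcal/mol at B3LYP/6-31G(d), 10.4 kcal/mol at PBE0-D3(BJ)/def2-TZVP, 13.0 kcal/mol at ωB97X-D/def2-SVP and 14.3 kcal/mol at ωB97M-V/def2-TZVP. The shifts can be stated one by one. Set against B3LYP-D3(BJ)/def2-SVP, ωB97X-D/def2-SVP//B3LYP-D3(BJ)/def2-SVP raises the barrier, counted from the separated molecules, by 2.8 kcal/mol; both barriers are in electronic energy in the gas phase. In a second comparison, set against B3LYP-D3(BJ)/def2-SVP, B3LYP/6-31G(d)//B3LYP-D3(BJ)/def2-SVP raises the barrier, counted from the separated molecules, by 5.8 kcal/mol; both barriers are in electronic energy in the gas phase. Likewise, set against B3LYP-D3(BJ)/def2-SVP, PBE0-D3(BJ)/def2-TZVP//B3LYP-D3(BJ)/def2-SVP moves the barrier, counted from the separated molecules, by 0.2 kcal/mol: the two values count as about the same; both barriers are in electronic energy in the gas phase.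

Continuum solvent models come last. At B3LYP-D3(BJ)/def2-SVP, in electronic energy, a conductor-like polarizable continuum model of acetonitrile in place of the gas phase moves the barrier, counted from the separated molecules, by 0.6 kcal/mol: the two values count as about the same. Then at B3LYP-D3(BJ)/def2-SVP, in electronic energy, the SMD (solvation model based on density) continuum model of acetonitrile in place of the gas phase moves the barrier, counted from the separated molecules, by 0.1 kcal/mol: the two values count as about the same. Next, at B3LYP-D3(BJ)/def2-SVP, in electronic energy, a conductor-like polarizable continuum model of toluene in place of the gas phase moves the barrier, counted from the separated molecules, by 0.3 kcal/mol: the two values count as about the same. Lastly, at B3LYP-D3(BJ)/def2-SVP, in electronic energy, the SMD (solvation model based on density) continuum model of toluene in place of the gas phase moves the barrier, counted from the separated molecules, by 0.6 kcal/mol: the two values count as about the same.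

The step has a reaction energy that comes to -13.9 kcal/mol between the minima at the two ends of the path, in electronic energy at ωB97M-V/def2-TZVP//B3LYP-D3(BJ)/def2-SVP in the gas phase. The calculation adds a reaction energy that comes to -9.9 kcal/mol between the minima at the two ends of the path, in electronic energy at B3LYP-D3(BJ)/def2-SVP in the gas phase. The two sides also show a reaction energy that comes to -19.9 kcal/mol between the separate, relaxed molecules of the two sides, in electronic energy at ωB97M-V/def2-TZVP//B3LYP-D3(BJ)/def2-SVP in the gas phase. The blind forecast of -17.0 kcal/mol for the reaction energy in electronic energy between the separate, relaxed molecules of the two sides at ωB97M-V/def2-TZVP//B3LYP-D3(BJ)/def2-SVP in the gas phase was 2.9 kcal/mol too high.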